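`C[Si](C)(C)[C@H:7]1[C:8](=O)[CH:6]=[C:4]1c1ccco1`

Which bonds have to be made and broken among C8, C7, C6 and C4 in `C[Si](C)(C)[C@H:7]1[C:8](=O)[CH:6]=[C:4]1c1ccco1>>C[Si](C)(C)/[CH:7]=[C:4](\c1ccco1)[CH:6]=[C:8]=O`? The step drawn here, read from left to right, is an electrocyclic ring opening of a cyclobutenone to a vinylketene.

Start on the left of the arrow. What do you see there? You see a four-membered ring of C7, C8, C6 and C4, with a carbonyl oxygen on C8 and a double bond between C6 and C4. And on the right? You see an open chain running C7, C4, C6, C8 and ending in the oxygen on C8. Which bond is gone? C8-C7 breaks, and the ring is open. Which new bond between two atoms do you find on the product side? You find none: every pair of atoms bonded on the right is bonded on the left as well. What you do find are changes of order. C4-C7 rises to a double bond. C8-C6 rises to a double bond, so C8 carries two double bonds on the right, one to C6 and one to its oxygen. C6-C4 drops to a single bond.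

What sits on the reacting atoms? C7 carries the trimethylsilyl group and a hydrogen, C4 carries the furan ring, and C6 carries a hydrogen. C7 is a stereocentre on the left of the arrow. On the right, the drawing fixes the geometry at C4-C7: the trimethylsilyl group stands on the same side as the furan ring, opposite C6.

In this class one molecule becomes another; geometries, harmonic frequencies and energies are all computed at B3LYP-D3(BJ)/def2-SVP in the gas phase; a reaction energy here is the product side's energy less the reactant side's, taken between the reactant and the product, each at its lowest located minimum; each species counts as an ideal gas at 1 atm, 298.15 K. This step has an electronic reaction energy of 1.6 kcal/mol; in free energy it stands at 0.4 kcal/mol: a correction of -1.2 kcal/mol. The entropy term alone comes to -0.8 kcal/mol: as many molecules leave as entered, and what changes is mostly vibration; the remaining -0.4 kcal/mol of the correction comes from zero-point energy and thermal enthalpy. Across all classes, over 14,077 computed steps in which one molecule becomes another (none larger than 26 non-hydrogen atoms), the median correction is 0.0 kcal/mol, four in five from -1.7 kcal/mol to +2.8 kcal/mol; without a class to go by, the estimate is the electronic reaction energy itself, give or take 2.8 kcal/mol. Within the class, over 919 counted steps, the correction has its median at -1.8 kcal/mol; -2.7 kcal/mol to -0.9 kcal/mol holds four of five; the step told here stands inside that range. To estimate the reaction energy in free energy of a further step of this class, take 1.8 kcal/mol off its electronic reaction energy and allow 0.9 kcal/mol, as far as that range reaches from the median; both margins are on the correction between the two kinds of energy, neither on the level's own error. Worked on this step, the rule by the count of molecules keeps 1.6 kcal/mol; computed: 0.4 kcal/mol; 1.2 kcal/mol apart, inside the count's margin of 2.8 kcal/mol. With the class's median instead, 1.6 kcal/mol less 1.8 kcal/mol makes -0.2 kcal/mol, 0.6 kcal/mol away from the computed 0.4 kcal/mol, inside the class's margin of 0.9 kcal/mol; of the two the class's rule lands nearer.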